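The forecaster could see two drawn structures, the bonds that change, and the method to be used. It could see no energy, no length and no bond order. The reactant is `[H]/N=[C:8](/N)[NH:2][N:1]=[C:5]=O`, an open chain in which the amidine carbon C8 sits on N2, N2 is joined to N1, and N1 carries the isocyanate carbon C5. The product is `[H]/N=[C:8](/N)[N:1]1[C:5](=O)[NH:2]1`, where N1, C5 and N2 make a ring of three atoms with the carbonyl oxygen outside it.

What must happen can be read off these drawings. The bond N2-C5 forms and closes the ring. The bond C8-N1 forms, and the bond N2-C8 breaks, so the amidine group moves from one nitrogen to its neighbour. The reacting atoms N1, N2, C5 and C8 make a ring of four atoms at the saddle point.

How did the forecaster go on from there? The forecaster pictured a single event in which C8 would slide along the nitrogen-nitrogen bond. It reasoned that the lone pair of the vacated N2 would swing onto C5 meanwhile. The forecaster judged the small carbonyl-bearing ring to be costly, so the product was expected to lie well above the reactant. The forecaster inferred that the transition state should come late, with the ring expected to be largely closed and C8 expected to be near its new nitrogen.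

On the height of the climb the forecaster argued from two sides. It thought that the two nitrogens flanking C8 could steady a partial positive charge on the migrating carbon. It reasoned that C5 would take up the attack of N2 readily, so this was expected to be the easy part. The forecaster assumed that the hard part would be giving up N2-C8 and bending three atoms into narrow angles. A shift of this kind was expected to demand a great deal of energy. For the geometry the forecaster pictured C8 bridging both nitrogens, and it expected the ring-closing contact to be the more stretched of the two new bonds.

Where do the new bonds stand at the saddle point? The optimised structure has N2-C5 measuring 1.47 Å at the transition state, against N2-C5 measuring 1.39 Å at the product end of the path. On this ring-closing distance, the blind forecast of 1.95 Å for N2-C5 at the transition state came out 0.48 Å too long.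

And the migrating carbon? The calculation places it with C8-N1 measuring 1.93 Å and N2-C8 measuring 1.94 Å. The forecast of 1.85 Å for C8-N1 came out 0.08 Å too short, which counts as a hit.

How far have the bonds come? A word on terms: by bond order is meant the Wiberg bond order in the IAO basis, by charge the IAO charge, at B3LYP-D3(BJ)/def2-SVP. At the saddle point the computed structure carries an N2-C5 bond order of 0.83 at the transition state and a C8-N1 bond order of 0.34. In terms of progress, N2-C5 stands at 81% of its change in bond order, and C8-N1 stands at 36% of its change in bond order. For the bond that is given up, N2-C8 stands at 72% of its change in bond order. Over the set, the three forming and breaking bonds have made 63% of their change in bond order on average. As to the place of the saddle point on the path, the blind forecast that the transition state would be late holds: this is a late transition state.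

How high is the climb? The convention for the energies is this: barriers are counted from the minimum at the reactant end of the path; unless something else is named they are given in electronic energy, in the gas phase, at ωB97M-V/def2-TZVP//B3LYP-D3(BJ)/def2-SVP. Between the two ends the calculation finds an 18.6 kcal/mol reaction energy in electronic energy between the minima at the two ends of the path at ωB97M-V/def2-TZVP//B3LYP-D3(BJ)/def2-SVP in the gas phase. The saddle point itself stands for a barrier of 73.7 kcal/mol in electronic energy above the minimum at the reactant end of the path at ωB97M-V/def2-TZVP//B3LYP-D3(BJ)/def2-SVP in the gas phase. For this height, the blind forecast of 55.0 kcal/mol for the barrier in electronic energy above the minimum at the reactant end of the path at ωB97M-V/def2-TZVP//B3LYP-D3(BJ)/def2-SVP in the gas phase came out 18.7 kcal/mol too low.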